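Let us look at what sits on the reacting atoms in `O=c1o[cH:7][cH:4][c:1](-c2ccccc2)[cH:9]1.CO[C:5]#[CH:6]>>CO[C:5]1=[CH:6][C@@H:9]2C(=O)O[C@H:7]1[CH:4]=[C:1]2c1ccccc1`. In the ring, C7 carries the ring oxygen and C9 stands next to the carbonyl carbon. C1, the neighbour of C9, bears the phenyl group. On the alkyne, C5 carries the methoxy group and C6 carries a hydrogen. We can see that two bonds form, C9-C6 and C7-C5.

The step drawn here, read from left to right, is a Diels-Alder reaction of a 2-pyrone with an alkyne.

What would we expect from these structures alone? The forecaster reasoned that the lactone carbonyl would make the ring an electron-poor diene and that the methoxy group would make the alkyne electron-rich. It reasoned that joining C5 to C7 would place the two donor-substituted carbons side by side and would be the less favorable polarity match. The forecaster thought the phenyl group on C1 would lower the barrier slightly. An alkyne should be a slower partner than an alkene, and distorting the lactone ring out of planarity should add a further cost. For the end of the step, the forecaster reasoned that trading two pi bonds for two new sigma bonds should release a great deal of energy. It expected the delocalization lost by the pyrone and the cost of the bicyclic framework to take some of that back.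

Now we need a convention on the board. The level is ωB97M-V/def2-TZVP//B3LYP-D3(BJ)/def2-SVP in the gas phase and the energies are given in electronic energy, unless something else is named; a barrier is counted from the separated molecules.

The calculation gives a 21.8 kcal/mol barrier in electronic energy above the separated molecules at ωB97M-V/def2-TZVP//B3LYP-D3(BJ)/def2-SVP in the gas phase. The blind forecast of 26.0 kcal/mol for the barrier in electronic energy above the separated molecules at ωB97M-V/def2-TZVP//B3LYP-D3(BJ)/def2-SVP in the gas phase came out 4.2 kcal/mol too high.

Let us climb the ladder of energies from there. The opening rung is a 22.5 kcal/mol barrier in electronic energy with zero-point energy above the separated molecules at ωB97M-V/def2-TZVP//B3LYP-D3(BJ)/def2-SVP in the gas phase. The next rung is a 22.0 kcal/mol barrier in enthalpy above the separated molecules at ωB97M-V/def2-TZVP//B3LYP-D3(BJ)/def2-SVP in the gas phase.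

The free energy of activation is the free energy of the saddle point minus that of the separated molecules, for a chosen temperature and standard state.

Here we reach a 35.0 kcal/mol barrier in free energy (harmonic, 1 atm) above the separated molecules at ωB97M-V/def2-TZVP//B3LYP-D3(BJ)/def2-SVP in the gas phase. The treatment of the low modes brings us to a 35.8 kcal/mol barrier in free energy (low modes after Grimme, 1 atm) above the separated molecules at ωB97M-V/def2-TZVP//B3LYP-D3(BJ)/def2-SVP in the gas phase. Moving to the other standard state, we arrive at a 33.2 kcal/mol barrier in free energy (harmonic, 1 M) above the separated molecules at ωB97M-V/def2-TZVP//B3LYP-D3(BJ)/def2-SVP in the gas phase. Both changes at once leave us with a 33.9 kcal/mol barrier in free energy (low modes after Grimme, 1 M) above the separated molecules at ωB97M-V/def2-TZVP//B3LYP-D3(BJ)/def2-SVP in the gas phase.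

Where does the step lead? We find a reaction energy in electronic energy between the minima at the two ends of the path at ωB97M-V/def2-TZVP//B3LYP-D3(BJ)/def2-SVP in the gas phase that comes to -43.6 kcal/mol. We also have a reaction energy in electronic energy between the minima at the two ends of the path at B3LYP-D3(BJ)/def2-SVP in the gas phase that comes to -40.4 kcal/mol. The calculation adds a reaction energy in electronic energy between the separate, relaxed molecules of the two sides at ωB97M-V/def2-TZVP//B3LYP-D3(BJ)/def2-SVP in the gas phase that comes to -49.7 kcal/mol. The blind forecast of -22.0 kcal/mol for the reaction energy in electronic energy between the separate, relaxed molecules of the two sides at ωB97M-V/def2-TZVP//B3LYP-D3(BJ)/def2-SVP in the gas phase came out 27.7 kcal/mol too high.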